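What could be known before any calculation? The forecaster saw the structures, the bonds that change, the level and the medium; it saw no number of the calculation. The reaction as drawn is `C[S:6]Cc1cccc(Cl)c1.C=C[CH2:4][Br:9]>>C=C[CH2:4][S@+:6](C)Cc1cccc(Cl)c1.[Br-:9]`. As drawn, from left to right, this step is a bimolecular alkylation of a sulfide by an alkyl halide to a sulfonium salt. Partner A is `C[S:6]Cc1cccc(Cl)c1`, which bears S6, and partner B is `C=C[CH2:4][Br:9]`, which bears C4 and Br9.

The drawing itself settles a few things. S6 carries a methyl group and a benzyl group whose ring has a chlorine in the meta position. C4 is a methylene joined to a vinyl group and to Br9. The left side is neutral, and the right side holds a sulfonium cation and a bromide anion. S6-C4 forms and C4-Br9 breaks. The drawing leaves open how far these atoms stand apart at the saddle point, how far the bonds have changed there, and what the climb costs.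

From these structures one would expect the sulfur lone pair to reach C4 from the side opposite Br9. The forecaster reasoned that the vinyl group next to C4 would activate that carbon. The forecaster argued that bromide should be a well-stabilised leaving group. The forecaster thought that S6 should be a good soft nucleophile, and that the chlorine on the ring should be too remote to change this much. The forecaster inferred its figure for the barrier from these features. The forecaster reasoned that S6-C4 should still be stretched beyond its sulfonium value at the transition state. C4-Br9 would likewise be elongated beyond its reactant value at that point. The forecaster reasoned that charge separation arising from neutral reactants should make the transition state central.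

Four matters now need numbers: two lengths, one position and one height. Take the forming bond. A length means little without a yardstick, and the sulfonium supplies one, with an S6-C4 distance of 1.85 Å at the product end of the path. The saddle point has an S6-C4 distance of 2.63 Å at the transition state. The forecast of 2.35 Å for S6-C4 is 0.28 Å shorter than the calculated value.

What of the breaking bond? Its yardstick lies at the other side of the step, with a C4-Br9 distance of 2.01 Å at the reactant end of the path, and the saddle point has a C4-Br9 distance of 2.70 Å at the transition state. The forecast of 2.45 Å for C4-Br9 is 0.25 Å shorter than the calculated value.

Distances give positions of atoms, so the next thing to ask for is a measure of bonding. Here the charges are IAO charges and the bond orders are of Wiberg's kind, in the IAO basis, at B3LYP-D3(BJ)/ma-def2-SVP (with p functions on hydrogen). The saddle point carries S6-C4 with a bond order of 0.31 at the transition state and C4-Br9 with a bond order of 0.32. Set against the two ends of the path, S6-C4 stands at 33% of its change in bond order, and C4-Br9 stands at 66% of its change in bond order. On average the two forming and breaking bonds stand at 49% of their change in bond order. The blind forecast that the transition state would be central holds: the transition state is central.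

How much charge has moved between the partners at that point? A single value on an atom says little, so each atom needs its starting value beside it. The calculation places 0.04 e on S6 at the reactant end of the path and 0.25 e on S6 at the transition state. The same comparison at the other end gives -0.15 e on Br9 at the reactant end of the path and -0.71 e on Br9 at the transition state. Counted over whole molecules, partner A has given up 0.30 e of charge at the transition state, and partner B has taken up 0.30 e of charge at the transition state.

Which orbitals face each other? The computed frontier levels include the HOMO of partner A at -6.4 eV at B3LYP-D3(BJ)/ma-def2-SVP (with p functions on hydrogen) and the LUMO of partner B at -1.4 eV at B3LYP-D3(BJ)/ma-def2-SVP (with p functions on hydrogen). The gap from the HOMO of partner B to the LUMO of partner A at B3LYP-D3(BJ)/ma-def2-SVP (with p functions on hydrogen), 6.5 eV, is larger than the gap from the HOMO of partner A to the LUMO of partner B at B3LYP-D3(BJ)/ma-def2-SVP (with p functions on hydrogen), 5.0 eV.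

Now the energies, and a sceptic asks first what they are counted against: barriers are counted from the separated molecules; unless something else is named they are given in electronic energy, in a conductor-like polarizable continuum model of acetonitrile, at ωB97M-V/def2-TZVP//B3LYP-D3(BJ)/ma-def2-SVP (with p functions on hydrogen); the geometries were optimised in that medium too. Which partner pays for reaching the saddle point? The electronic distortion energy of partner A at B3LYP-D3(BJ)/ma-def2-SVP (with p functions on hydrogen) in a conductor-like polarizable continuum model of acetonitrile, 0.5 kcal/mol, is smaller than that of partner B, 17.9 kcal/mol. Once the interaction is counted, the 0.5 kcal/mol of electronic energy to distort partner A, the 17.9 kcal/mol of electronic energy to distort partner B and the electronic interaction energy of -13.4 kcal/mol between them add up to the barrier of 5.0 kcal/mol in electronic energy above the separated molecules at B3LYP-D3(BJ)/ma-def2-SVP (with p functions on hydrogen) in a conductor-like polarizable continuum model of acetonitrile.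

How much of this depends on the surrounding medium? Going from the gas phase to a conductor-like polarizable continuum model of acetonitrile at B3LYP-D3(BJ)/ma-def2-SVP (with p functions on hydrogen), both on the geometries optimised in a conductor-like polarizable continuum model of acetonitrile, in electronic energy, lowers the barrier, counted from the separated molecules, by 12.3 kcal/mol.

What separates the two ends of the step? The calculation has a reaction energy of -5.6 kcal/mol in electronic energy between the separate, relaxed molecules of the two sides at ωB97M-V/def2-TZVP//B3LYP-D3(BJ)/ma-def2-SVP (with p functions on hydrogen) in a conductor-like polarizable continuum model of acetonitrile.

That leaves the height of the saddle point, and one functional alone is a thin basis for it. Across the methods used here, the barrier in electronic energy above the separated molecules in a conductor-like polarizable continuum model of acetonitrile, always with the saddle point and the minima on both sides as optimised at B3LYP-D3(BJ)/ma-def2-SVP (with p functions on hydrogen), comes to 5.0 kcal/mol at B3LYP-D3(BJ)/ma-def2-SVP (with p functions on hydrogen), 6.5 kcal/mol at B3LYP-D3(BJ)/def2-TZVP, 15.3 kcal/mol at M06-2X/def2-TZVP, 14.4 kcal/mol at ωB97X-D/def2-TZVP and 14.9 kcal/mol at ωB97M-V/def2-TZVP. The blind forecast of 14.0 kcal/mol for the barrier in electronic energy above the separated molecules at ωB97M-V/def2-TZVP//B3LYP-D3(BJ)/ma-def2-SVP (with p functions on hydrogen) in a conductor-like polarizable continuum model of acetonitrile lies 0.9 kcal/mol under the calculated value and counts as a hit.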